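How high is the barrier for this step, and how far does a forecast from the structures alone get?

Let us begin with what the forecaster could see. It had the drawn reaction, `[H]/N=[C:9](/C)[N:5](C)C.N[C:2]#[N:4]>>[H]/N=[C:9](C)\[N:4]=[C:2](\N)[N:5](C)C`, the list of bonds that change, the level and the medium. What it lacked was every number of the calculation. Partner A is `[N:4]#[C:2]N`, which bears C2 and N4, and partner B is `[H]/N=[C:9](/C)[N:5](C)C`, which bears N5 and C9.

Read the drawing slowly. N5 carries two methyl groups and is bonded to C9, and C9 also carries a methyl group and a double bond to a nitrogen bearing hydrogen. C2 carries an amino group and a triple bond to N4. Three changes follow from the drawing: N5-C2 forms, C9-N4 forms and N5-C9 breaks. The triple bond C2-N4 appears as a double bond in the product. The atoms N5, C2, N4 and C9 make up a ring of four atoms at the transition state.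

From this the forecaster reasoned that the lone pair of N5 would attack C2. It reasoned that N4 would then swing toward C9, and that N5-C9 would stretch until it broke. The forecaster judged that the angles in a ring of four atoms would sit away from their ideal values, and that the barrier should pay for this. It argued that the strong nucleophilicity of the amino nitrogen would take some of that cost away, but that premise is mistaken: the lone pair of N5 is delocalised into the amidine's C=N bond, which leaves N5 only weakly nucleophilic. The forecaster pictured N5-C2 as almost a finished bond at the transition state. It pictured N5-C9 as stretched only moderately. The forecaster concluded that the transition state would stand midway along the path, with one bond nearly made and the breaking bond partly gone.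

Now let us walk through the calculation, geometry before energy. Take the bond that forms at N5. The optimised structure has N5-C2 at 1.55 Å at the transition state, and the path ends with N5-C2 at 1.38 Å at the product end of the path. The blind forecast of 1.60 Å for N5-C2 at the transition state was 0.05 Å too long, which counts as a hit.

Next comes the bond that breaks. Along the path we meet N5-C9 at 1.41 Å at the reactant end of the path and then N5-C9 at 1.68 Å at the transition state. The forecast of 1.95 Å for N5-C9 was 0.27 Å too long.

The new bond at N4 has its own pair of values, C9-N4 at 2.11 Å and C9-N4 at 1.39 Å at the product end of the path.

How far has each bond come at the saddle point? Lengths alone leave that open, so we turn to another measure. Here bond orders are Wiberg bond orders in the IAO basis and charges are IAO charges, at B3LYP-D3(BJ)/def2-SVP. The computed structure has N5-C2 with a bond order of 0.76 at the transition state, N5-C9 with a bond order of 0.68 and C9-N4 with a bond order of 0.31. Beside these stands C2-N4 with a bond order of 2.06. Counted as progress, N5-C2 stands at 66% of its change in bond order, and N5-C9 stands at 37% of its change in bond order. C9-N4 stands at 27% of its change in bond order. The three forming and breaking bonds have made 44% of their change in bond order on average. The blind forecast that the transition state would be central holds: the transition state is central.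

What about the electrons? Look at the frontier orbitals of the two partners: the gap from the HOMO of partner A to the LUMO of partner B at B3LYP-D3(BJ)/def2-SVP, 8.4 eV, is larger than the gap from the HOMO of partner B to the LUMO of partner A at B3LYP-D3(BJ)/def2-SVP, 6.4 eV. As for the charge itself, partner B has given up 0.31 e of charge at the transition state, and partner A has taken up 0.31 e of charge at the transition state. At N4 the path shows a charge of -0.32 e on N4 at the reactant end of the path and a charge of -0.51 e on N4 at the transition state. At N5 it shows a charge of -0.21 e on N5 at the reactant end of the path and a charge of -0.06 e on N5 at the transition state.

That leaves the energy, the thing you asked about. The level is ωB97M-V/def2-TZVP//B3LYP-D3(BJ)/def2-SVP in the gas phase and the energies are given in electronic energy, unless something else is named; a barrier is counted from the separated molecules. Bending each partner into its shape at the saddle point has a price, and for the cyano-bearing molecule the calculation gives an electronic distortion energy of partner A of 24.8 kcal/mol at B3LYP-D3(BJ)/def2-SVP in the gas phase. The other molecule requires an electronic distortion energy of partner B of 29.9 kcal/mol at B3LYP-D3(BJ)/def2-SVP in the gas phase. Against these two costs stands an electronic interaction energy of -8.8 kcal/mol between the two distorted partners at the transition state at B3LYP-D3(BJ)/def2-SVP in the gas phase. The 24.8 kcal/mol of electronic energy to distort partner A, the 29.9 kcal/mol of electronic energy to distort partner B and the electronic interaction energy of -8.8 kcal/mol between them add up to the barrier of 45.9 kcal/mol in electronic energy above the separated molecules at B3LYP-D3(BJ)/def2-SVP in the gas phase. The climb you asked about comes out as a 48.5 kcal/mol barrier in electronic energy above the separated molecules at ωB97M-V/def2-TZVP//B3LYP-D3(BJ)/def2-SVP in the gas phase. The blind forecast of 34.0 kcal/mol for the barrier in electronic energy above the separated molecules at ωB97M-V/def2-TZVP//B3LYP-D3(BJ)/def2-SVP in the gas phase was 14.5 kcal/mol too low.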